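Two bonds have to be made in the reaction `C[c:6]1oc(=O)[cH:7][cH:1][cH:4]1.CO[C:9]#[C:5]C>>CO[C:9]1=[C:5](C)[C@@H:7]2C(=O)O[C@@:6]1(C)[CH:4]=[CH:1]2`, namely C7-C5 and C6-C9. As drawn, from left to right, this step is a Diels-Alder reaction of a 2-pyrone with an alkyne. No bond breaks in the drawing; every other change is a change of bond order between atoms that stay bonded to each other. In `C[c:6]1[cH:4][cH:1][cH:7]c(=O)o1` the ring carries a methyl group on C6, which is bonded to the ring oxygen, while C7 is bonded to the carbon of the carbonyl group. C1 and C4 connect C7 with C6. As drawn, C7-C1 and C4-C6 are double bonds, with the single bond C1-C4 between them. The alkyne `C[C:5]#[C:9]OC` has the triple bond C5-C9, with a methoxy group on C9 and a methyl group on C5. The labels join C7 to the carbon with the methyl group and C6 to the carbon with the methoxy group, so the two substituted carbons C6 and C9 become neighbours. In the product C1-C4 rises to a double bond, C7-C1 and C4-C6 drop to single bonds, and C5-C9 is a double bond that still carries both of its substituents. C6 and C7 end up joined by three bridges of two atoms each: C4 and C1, C9 and C5, and the ring oxygen with the carbonyl carbon.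

Now to the path, for which energies are given in electronic energy at B3LYP-D3(BJ)/def2-SVP in the gas phase, unless something else is named, and a barrier is counted from the complex of the two partners. Bond orders are Wiberg bond orders in the IAO basis. Where do C7, C5, C6 and C9 stand on the way to the transition state? At 24% of the stretch of the path in which the bonds change the electronic energy at B3LYP-D3(BJ)/def2-SVP in the gas phase is 24.0 kcal/mol above the complex of the two partners, with C7-C5 at 2.49 Å (bond order 0.14), C6-C9 at 2.33 Å (0.18). Where does the transition state lie on the path? The transition state comes at 39% of the stretch of the path in which the bonds change. How high does it stand? The calculation gives a 26.5 kcal/mol barrier in electronic energy above the complex of the two partners at B3LYP-D3(BJ)/def2-SVP in the gas phase. Beside it stands a 28.6 kcal/mol barrier in electronic energy above the complex of the two partners at ωB97M-V/def2-TZVP//B3LYP-D3(BJ)/def2-SVP in the gas phase. How far have the bond changes come at this transition state? Judged by how far the bond changes have come at the transition state, 32% on average (under 40% early, over 60% late), the transition state is early; the per cent of the stretch says where it lies on the way, which is another measure. The path has a single stage.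

Then, for C7-C5 and C6-C9, at 96% of the stretch of the path in which the bonds change the electronic energy at B3LYP-D3(BJ)/def2-SVP in the gas phase is 16.7 kcal/mol below the complex of the two partners, with C7-C5 at 1.71 Å (bond order 0.86), C6-C9 at 1.61 Å (0.91). At 96% of that stretch the path is not yet at its end: the energy there lies 15.7 kcal/mol above the minimum at the product end of the path. For this step the calculation finds a -32.4 kcal/mol reaction energy in electronic energy between the minima at the two ends of the path at B3LYP-D3(BJ)/def2-SVP in the gas phase.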